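Student: If I put a methyl group on the carbon that migrates, what does that do to the barrier of this shift from one nitrogen to the other?

Let us read the drawn structures. In the methyl member the reaction is `C/[N:4]=[C:9](\O)[N:6](O)[CH2:1]C>>C[N:4](/[C:9](O)=[N:6]\O)[CH2:1]C`, and in the hydrogen member it is `C/[N:4]=[C:9](\O)[N:6](O)[CH3:1]>>C[N:4](/[C:9](O)=[N:6]\O)[CH3:1]`. In the reactant C1 is bonded to N6, which also bears a hydroxy group. N6 is bonded to C9, and C9 carries its own hydroxy group and a double bond to N4, which bears a methyl group. In the product C1 is bonded to N4. Between the two pictures C1-N4 forms and C1-N6 breaks, and the reacting atoms C1, N6, C9 and N4 make a ring of four atoms at the saddle point. The one change sits on C1 itself, the atom that exchanges one bond for another: three hydrogens in one member, two hydrogens and a methyl group in the other. Everything else is drawn alike.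

What would one expect from that alone? The forecaster pictured the migrating carbon as flattened and bound to both nitrogens at once, and it reasoned that a share of positive charge would gather on it. The forecaster argued that an alkyl group on such a carbon should spread that charge and should help the methyl member. The forecaster thought that the added group would also need room in the compact ring, but it expected that cost to be outweighed by a small margin.

Now the energies need a convention: energies are given in electronic energy at B3LYP-D3/TZVP in the gas phase, unless something else is named, and a barrier is counted from the reactant as the data set optimised it on its own. The energies are the RGD1 data set's own, at B3LYP-D3/TZVP; the set assigned each saddle point to its reaction with a trained classifier and reports no path followed from any of them at a DFT level; bond orders and charges are ours, at B3LYP-D3(BJ)/def2-SVP on the data set's geometries. On which member has the advantage: the blind forecast that the methyl member would have the lower barrier holds: the barrier in electronic energy at B3LYP-D3/TZVP in the gas phase (above the reactant as the data set optimised it on its own) for the hydrogen member, 66.3 kcal/mol, is higher than that for the methyl member, 63.9 kcal/mol. The calculation gives the difference directly: the barrier in electronic energy at B3LYP-D3/TZVP in the gas phase (above the reactant as the data set optimised it on its own) of the methyl member lies 2.4 kcal/mol below that of the hydrogen member. On the size of the gap: the blind forecast of 2.0 kcal/mol for the gap by which the methyl member would lie below the other, both barriers taken in electronic energy at B3LYP-D3/TZVP in the gas phase (above the reactant as the data set optimised it on its own), came out 0.4 kcal/mol too small, which counts as a hit.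

Next, the two saddle points. A word on terms: by bond order is meant the Wiberg bond order in the IAO basis, at B3LYP-D3(BJ)/def2-SVP on the data set's geometries. The group stands on C1, and the bond that C1 gives up is C1-N6. The calculation finds that C1-N6 at the transition state of the methyl member, 2.23 Å, is longer than that bond at the transition state of the hydrogen member, 2.15 Å. For the new bond it finds that C1-N4 at the transition state of the hydrogen member, 2.20 Å, is shorter than that bond at the transition state of the methyl member, 2.26 Å. Within each member, at the transition state of the methyl member, C1-N6 is further along than C1-N4, and at the transition state of the hydrogen member, C1-N6 is further along than C1-N4. Setting the members side by side, the two members are about the same in the share of its change in bond order that C1-N4 has made and the share of its change in bond order that C1-N6 has made, all at the transition state. On the position of the saddle point, the transition state is central in both members. As for the two sides of the step, the reaction energy in electronic energy at B3LYP-D3/TZVP in the gas phase (between the molecules of the two sides, each as the data set optimised it on its own) for the hydrogen member, 0.8 kcal/mol, and that for the methyl member, 1.4 kcal/mol, are about the same.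

Does the C1-N6 distance at the transition state go along with the barrier here?

In this pair the lower barrier in electronic energy at B3LYP-D3/TZVP in the gas phase goes with the longer C1-N6 distance at the transition state.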